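The bonds to be made and broken carry their atom labels in the reaction `O=[CH2:3].O=[C:9]=[N:8]O>>O=[CH:9][N:8](O)[CH:3]=O`. A class here gathers steps in which the same bonds change; in this step a carbon-hydrogen bond forms, a carbon-nitrogen bond forms, a carbon-hydrogen bond breaks and a carbon-nitrogen double bond becomes a single bond; its fellow members are steps that start from two molecules, from a public data set, recomputed here. The class takes in which changing bonds share an atom and leaves out all else in a structure; in size the members go up to 9 non-hydrogen atoms. C9-H3 and N8-C3 are the two bonds that form, and C3-H3 is the one that breaks. Formaldehyde, `[CH2:3]=O`, supplies C3, a carbon double-bonded to an oxygen and carrying two hydrogens, of which H3 is the one that changes partner. Hydroxy isocyanate, `O=[C:9]=[N:8]O`, is an open chain in which C9 stands between N8 and a terminal oxygen, double-bonded to both, and N8 carries a hydroxyl group. Both molecules are drawn with no formal charge. In the step, H3 passes from C3 to C9, and C3 takes up a bond to N8. N8-C9 drops to a single bond. At the saddle point the reacting atoms C3, H3, C9 and N8 form a ring of four atoms. In the product, `O=[CH:9][N:8](O)[CH:3]=O`, N8 bears the hydroxyl group and two formyl groups, one built on C3 and one built on C9, with the former H3 as the hydrogen of C9. The geometries come from B3LYP-D3(BJ)/def2-SVP; the barriers, electronic energies in the gas phase, count from the separated molecules. This step's barrier is 33.2 kcal/mol at B3LYP/def2-SVP and 30.5 kcal/mol at B3LYP-D3(BJ)/def2-SVP: it moves by -2.7 kcal/mol. Of its class 32 steps are computed alike: for them that move has a median of -4.7 kcal/mol, and eight of ten lie between -5.8 kcal/mol and -3.5 kcal/mol: this step lies over the upper end of that span. For a next step of this class computed alike, add the class's median to its barrier at B3LYP/def2-SVP and allow 1.2 kcal/mol either way for the barrier at B3LYP-D3(BJ)/def2-SVP: of the steps counted, eight of ten or more bear that out. With nothing added this step's barrier at B3LYP/def2-SVP lies 2.7 kcal/mol from the one at B3LYP-D3(BJ)/def2-SVP; the class's median brings it to 28.5 kcal/mol, which is 2.0 kcal/mol off: outside the allowance. The 32 steps counted include this step.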